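Start with what sits on the reacting atoms. The diene is `FC(F)(F)/[CH:1]=[CH:5]/[CH:3]=[CH2:8]`: C1 carries the trifluoromethyl group, and C8 at the other end of the chain is a plain methylene end. The aldehyde is `Fc1cc(F)cc(C[CH:9]=[O:6])c1`: C9 carries one hydrogen and a methylene arm leading to the difluorophenyl ring, and O6 is the carbonyl oxygen. The two ends of the diene join the two atoms of the carbonyl group, and a six-membered ring with one oxygen in it closes.

The pieces can line up in two ways. On the meta paths, drawn here for the exo case as `FC(F)(F)/[CH:1]=[CH:5]/[CH:3]=[CH2:8].Fc1cc(F)cc(C[CH:9]=[O:6])c1>>Fc1cc(F)cc(C[C@H:9]2[CH2:8][CH:3]=[CH:5][C@H:1](C(F)(F)F)[O:6]2)c1`, C8-C9 forms and C1-O6 forms. The product `Fc1cc(F)cc(C[C@H]2CC=C[C@H](C(F)(F)F)O2)c1` then has the carbon with the trifluoromethyl group bonded to the ring oxygen. On the ortho paths, drawn for the exo case as `FC(F)(F)/[CH:1]=[CH:5]/[CH:3]=[CH2:8].Fc1cc(F)cc(C[CH:9]=[O:6])c1>>Fc1cc(F)cc(C[C@@H:9]2[C@@H:1](C(F)(F)F)[CH:5]=[CH:3][CH2:8][O:6]2)c1`, C1-C9 forms and C8-O6 forms. The product `Fc1cc(F)cc(C[C@H:9]2[O:6][CH2:8][CH:3]=[CH:5][C@@H:1]2C(F)(F)F)c1` has the carbon with the trifluoromethyl group bonded to the carbon with the arm. In both pairings C9-O6 drops to a single bond, C5-C1 drops to a single bond, C8-C3 drops to a single bond and C3-C5 rises to a double bond. Each pairing also has an exo and an endo path, and the reacting atoms form a ring of six atoms at each transition state. The exo and endo products of the meta pairing differ at C1 as drawn, those of the ortho pairing at C9.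

That makes four routes from one pair of molecules. How far have the new bonds come at each transition state? How high is each barrier over the same separated molecules? And what sets the four transition states apart?

For the bonds, charges are IAO charges and bond orders are Wiberg bond orders in the IAO basis, at B3LYP-D3(BJ)/def2-SVP. Take the exo meta path. C8-C9 has made 47% of its change in bond order at the transition state of the exo meta path, and C1-O6 has made 36% of its change in bond order. For the energies, the level is ωB97M-V/def2-TZVP//B3LYP-D3(BJ)/def2-SVP in the gas phase, the energies are given in electronic energy and a barrier is counted from the separated molecules, unless something else is named. This path has a barrier on the exo meta path of 25.4 kcal/mol in electronic energy above the separated molecules at ωB97M-V/def2-TZVP//B3LYP-D3(BJ)/def2-SVP in the gas phase.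

Now the other pairing, with its exo path. C1-C9 has made 43% of its change in bond order at the transition state of the exo ortho path, and C8-O6 has made 39% of its change in bond order. It comes to a barrier on the exo ortho path of 23.8 kcal/mol in electronic energy above the separated molecules at ωB97M-V/def2-TZVP//B3LYP-D3(BJ)/def2-SVP in the gas phase.

Back to the meta pairing, with its endo path. C8-C9 has made 51% of its change in bond order at the transition state of the endo meta path, and C1-O6 has made 35% of its change in bond order. The calculation gives a barrier on the endo meta path of 24.7 kcal/mol in electronic energy above the separated molecules at ωB97M-V/def2-TZVP//B3LYP-D3(BJ)/def2-SVP in the gas phase.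

The endo ortho path remains. C1-C9 has made 47% of its change in bond order at the transition state of the endo ortho path, and C8-O6 has made 39% of its change in bond order. It shows a barrier on the endo ortho path of 22.2 kcal/mol in electronic energy above the separated molecules at ωB97M-V/def2-TZVP//B3LYP-D3(BJ)/def2-SVP in the gas phase.

Set the two ortho paths side by side. The endo ortho path is favoured over the exo ortho path, of the paths computed: going from the endo ortho path to the exo ortho path raises the barrier in electronic energy above the separated molecules at ωB97M-V/def2-TZVP//B3LYP-D3(BJ)/def2-SVP in the gas phase by 1.6 kcal/mol, from 22.2 kcal/mol to 23.8 kcal/mol. Across all four, the lowest barrier in electronic energy above the separated molecules at ωB97M-V/def2-TZVP//B3LYP-D3(BJ)/def2-SVP in the gas phase in the series is 22.2 kcal/mol, on the endo ortho path. The spread comes out as a range of 3.2 kcal/mol between the lowest and the highest value of the barrier in electronic energy above the separated molecules at ωB97M-V/def2-TZVP//B3LYP-D3(BJ)/def2-SVP in the gas phase in the series.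

How do the exo ortho and endo meta paths compare? The barrier in electronic energy above the separated molecules at ωB97M-V/def2-TZVP//B3LYP-D3(BJ)/def2-SVP in the gas phase on the exo ortho path, 23.8 kcal/mol, and that on the endo meta path, 24.7 kcal/mol, are about the same. And the two meta paths? The barrier in electronic energy above the separated molecules at ωB97M-V/def2-TZVP//B3LYP-D3(BJ)/def2-SVP in the gas phase on the endo meta path, 24.7 kcal/mol, and that on the exo meta path, 25.4 kcal/mol, are about the same.

Where on the path does each transition state stand? The transition state is central in all four paths.

Next come the charges on the two ends of the diene. The exo meta transition state carries a charge of -0.29 e on C8 at the transition state of the exo meta path and a charge of -0.04 e on C1. The endo meta one carries a charge of -0.28 e on C8 at the transition state of the endo meta path and a charge of -0.05 e on C1. The exo ortho one carries a charge of -0.23 e on C1 at the transition state of the exo ortho path and a charge of -0.10 e on C8. The endo ortho one carries a charge of -0.22 e on C1 at the transition state of the endo ortho path and a charge of -0.11 e on C8.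

Now the products of the four routes. In rising order of the reaction energy in electronic energy between the separate, relaxed molecules of the two sides at ωB97M-V/def2-TZVP//B3LYP-D3(BJ)/def2-SVP in the gas phase: the exo ortho path, -29.9 kcal/mol, and the exo meta path, -29.8 kcal/mol, and the endo meta path, -29.5 kcal/mol, about the same; the endo ortho path, -27.4 kcal/mol.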